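What does this enol ester do in its step, how high is the barrier, and what margin do I keep for a further reaction of its class?

Start with the groups on the drawn structures: `CC[C:7](=[O:2])/[C:1](Br)=[C:9](/C)[O:4][C:5](C)=O>>CC/[C:7]([O:2][C:5](C)=O)=[C:1](\Br)[C:9](C)=[O:4]`.

The step drawn here, read from left to right, is a 1,5-shift of an acyl group between the two oxygens of an enol ester of a 1,3-dicarbonyl compound.

In the reactant, `CC[C:7](=[O:2])/[C:1](Br)=[C:9](/C)[O:4][C:5](C)=O`, the reacting chain runs O2, C7, C1, C9, O4, and C5 is bonded to O4. C7 is a ketone carbon: it carries the ethyl group, a double bond to O2 and a single bond to C1. C1 carries one bromine atom and no hydrogen, and a carbon-carbon double bond joins it to C9. C9 carries a methyl group and a single bond to O4. O4 is the ester oxygen, and C5 is the acetyl carbon, with its own methyl group and its own carbonyl oxygen. As drawn, C7 and O4 stand on one side of the C1-C9 double bond, and the bromine atom and the methyl group on C9 stand on the other. The ethyl group on C7 and the methyl group on C9 make the two ends of the chain different, so the reactant and the product are two different compounds.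

The new bond O2-C5 forms, and O4-C5 breaks. Four bonds of the chain change order in the same step: C9-O4 rises to a double bond, C7-C1 rises to a double bond, O2-C7 drops to a single bond, and C1-C9 drops to a single bond. The bonds to the ethyl group, the methyl groups and the bromine atom stay as drawn, and so does the carbonyl oxygen on C5.

The product, `CC/[C:7]([O:2][C:5](C)=O)=[C:1](\Br)[C:9](C)=[O:4]`, is an enol ester with its acetyl group on O2, and C9 is now a ketone carbon. As drawn, O2 and C9 stand on one side of the C7-C1 double bond, and the ethyl group and the bromine atom stand on the other.

B3LYP-D3(BJ)/def2-SVP for energies, geometries and harmonic frequencies alike, an ideal gas at 298.15 K and 1 atm; in this class one molecule passes through the saddle point, and barriers count from the reactant at its lowest located minimum. From electronic to Gibbs free energy a barrier adds three changes: zero-point energy, thermal enthalpy, and entropy times minus the temperature. This reaction's barrier: 12.5 kcal/mol in electronic energy, 13.8 kcal/mol in free energy; the correction is +1.3 kcal/mol. One molecule keeps its translation and nearly all its rotation: the entropy term alone comes to +2.3 kcal/mol. In the 213 reactions counted for this class the median correction is +0.7 kcal/mol, four in five from -0.2 kcal/mol to +1.6 kcal/mol; here it lies inside that range. A margin of 0.9 kcal/mol around the electronic barrier plus 0.7 kcal/mol took in at least four in five of these reactions: keep it for a further reaction. Here: 12.5 kcal/mol plus 0.7 kcal/mol makes 13.2 kcal/mol, against 13.8 kcal/mol computed: 0.6 kcal/mol apart, inside the margin.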